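`CC(C)(C)/[CH:8]=[O+:9]/[BH3-:6]`

Before anything moves, what does the drawing itself say? The carbonyl carbon C8 carries a tert-butyl group and one hydrogen, its oxygen O9 is bonded to boron, and B6 carries three hydrogens, one of them named H6. O9 bears a formal positive charge and B6 a formal negative one. The reaction as drawn is `CC(C)(C)/[CH:8]=[O+:9]/[BH3-:6]>>CC(C)(C)[CH2:8][O:9][BH2:6]`.

The step drawn here, read from left to right, is a hydride shift from boron to carbon in the Lewis adduct of a borane and a carbonyl compound.

Reading the two sides against each other, H6-C8 forms and B6-H6 breaks in the same step, and C8-O9 drops to a single bond. On the right-hand side B6 keeps two hydrogens, C8 has two, and both formal charges are gone.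

What has to be known now? How high is the saddle point between these two ends? Is that height one number or several? Which way does each correction push it? And where does the step end?

A height needs stated terms. The convention comes first: what follows is electronic energy at ωB97M-V/def2-TZVP on geometries from B3LYP-D3(BJ)/def2-SVP in the gas phase wherever nothing else is named, with each barrier counted from the reactant at its lowest located minimum. On that footing, the path from left to right crosses a saddle point with a 13.6 kcal/mol barrier in electronic energy above the reactant at its lowest located minimum at ωB97M-V/def2-TZVP//B3LYP-D3(BJ)/def2-SVP in the gas phase.

A bare electronic energy leaves out vibration, and vibration is the first thing a sceptic asks about. Zero-point energy is the vibrational energy that a molecule retains even at absolute zero. With this term, the saddle point stands at a 12.6 kcal/mol barrier in electronic energy with zero-point energy above the reactant at its lowest located minimum at ωB97M-V/def2-TZVP//B3LYP-D3(BJ)/def2-SVP in the gas phase.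

What does enthalpy make of the same saddle point? The calculation gives a 12.3 kcal/mol barrier in enthalpy above the reactant at its lowest located minimum at ωB97M-V/def2-TZVP//B3LYP-D3(BJ)/def2-SVP in the gas phase. And the correction alone? Going from electronic energy to enthalpy at B3LYP-D3(BJ)/def2-SVP in the gas phase lowers the barrier, counted from the reactant at its lowest located minimum, by 1.3 kcal/mol.

Free energy is the next kind to test, first with plain harmonic modes. The saddle point carries a 13.0 kcal/mol barrier in free energy (harmonic, 1 atm) above the reactant at its lowest located minimum at ωB97M-V/def2-TZVP//B3LYP-D3(BJ)/def2-SVP in the gas phase. Are the low modes a weak spot in that value? Their separate treatment brings a 13.0 kcal/mol barrier in free energy (low modes after Grimme, 1 atm) above the reactant at its lowest located minimum at ωB97M-V/def2-TZVP//B3LYP-D3(BJ)/def2-SVP in the gas phase.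

The standard state is the last setting to question. The calculation arrives at a 13.0 kcal/mol barrier in free energy (low modes after Grimme, 1 M) above the reactant at its lowest located minimum at ωB97M-V/def2-TZVP//B3LYP-D3(BJ)/def2-SVP in the gas phase. What is the correction in this final form? Going from electronic energy to free energy (low modes after Grimme, 1 M) at B3LYP-D3(BJ)/def2-SVP in the gas phase moves the barrier, counted from the reactant at its lowest located minimum, by 0.6 kcal/mol, which counts as about the same.

Where does the step lead, then? The path has a reaction energy in electronic energy between the minima at the two ends of the path at ωB97M-V/def2-TZVP//B3LYP-D3(BJ)/def2-SVP in the gas phase that comes to -37.7 kcal/mol. It also has a reaction energy in electronic energy between the minima at the two ends of the path at B3LYP-D3(BJ)/def2-SVP in the gas phase that comes to -37.4 kcal/mol.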